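`c1cc([C:9]2(c3ccoc3)[N:8]=[N:4][CH2:2][S:3]2)co1`

A: Two furan rings sit on C9 in `c1cc([C:9]2(c3ccoc3)[N:8]=[N:4][CH2:2][S:3]2)co1>>c1cc([C-:9](c2ccoc2)[S+:3]=[CH2:2])co1.[N:8]#[N:4]`, and C9 lies in the five-membered ring between N8 and S3. C2 is a bare methylene between N4 and S3.

B: And on the right-hand side?

A: The open product has a negative formal charge on C9 and a positive one on S3, with S3 double-bonded to C2. C2-N4 breaks and N8-C9 breaks, and N4-N8 goes from a double to a triple bond, so N4 and N8 leave as dinitrogen. The step drawn here, read from left to right, is a loss of dinitrogen from a 2,5-dihydro-1,3,4-thiadiazole to a reactive thiocarbonyl ylide, which goes on to a thiirane in the Barton-Kellogg olefination.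

B: What would one expect before any numbers?

A: The forecaster judged that two carbon-nitrogen single bonds breaking at once would be the main cost. It expected the two furan rings on C9 to share the negative charge of the ylide and to reduce the barrier a little. The forecaster reasoned that sulfur would take the positive end of the ylide and make the ring labile. The forecaster assumed that such nitrogen losses would need only mildly elevated temperature, and it inferred its barrier from that.

B: And the overall energy change?

A: The forecaster reasoned that the ylide would be high in energy and that dinitrogen would be very stable. It expected the reaction to be moderately exothermic in electronic energy.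

B: So how high is the barrier?

A: For the numbers, the level is ωB97M-V/def2-TZVP//B3LYP-D3(BJ)/def2-SVP in the gas phase and the energies are given in electronic energy, unless something else is named; a barrier is counted from the reactant at its lowest located minimum. The calculation gives a barrier of 26.3 kcal/mol in electronic energy above the reactant at its lowest located minimum at ωB97M-V/def2-TZVP//B3LYP-D3(BJ)/def2-SVP in the gas phase. The blind forecast of 26.0 kcal/mol for the barrier in electronic energy above the reactant at its lowest located minimum at ωB97M-V/def2-TZVP//B3LYP-D3(BJ)/def2-SVP in the gas phase lies 0.3 kcal/mol under the calculated value and counts as a hit.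

B: What happens to that figure when the kind of energy changes?

A: Zero-point energy is the vibrational energy that a molecule keeps in its lowest state. Including it yields a barrier of 23.9 kcal/mol in electronic energy with zero-point energy above the reactant at its lowest located minimum at ωB97M-V/def2-TZVP//B3LYP-D3(BJ)/def2-SVP in the gas phase. The next kind brings a barrier of 24.2 kcal/mol in enthalpy above the reactant at its lowest located minimum at ωB97M-V/def2-TZVP//B3LYP-D3(BJ)/def2-SVP in the gas phase.

B: And free energy?

A: The harmonic treatment comes to a barrier of 24.0 kcal/mol in free energy (harmonic, 1 atm) above the reactant at its lowest located minimum at ωB97M-V/def2-TZVP//B3LYP-D3(BJ)/def2-SVP in the gas phase. The treatment of low modes after Grimme brings a barrier of 23.7 kcal/mol in free energy (low modes after Grimme, 1 atm) above the reactant at its lowest located minimum at ωB97M-V/def2-TZVP//B3LYP-D3(BJ)/def2-SVP in the gas phase.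

B: Now change the standard state.

A: The harmonic figure stands at a barrier of 24.0 kcal/mol in free energy (harmonic, 1 M) above the reactant at its lowest located minimum at ωB97M-V/def2-TZVP//B3LYP-D3(BJ)/def2-SVP in the gas phase. With the Grimme low modes we arrive at a barrier of 23.7 kcal/mol in free energy (low modes after Grimme, 1 M) above the reactant at its lowest located minimum at ωB97M-V/def2-TZVP//B3LYP-D3(BJ)/def2-SVP in the gas phase.

B: What do other functionals say on the same structures?

A: On the geometries optimised at B3LYP-D3(BJ)/def2-SVP, the saddle point's and those of the minima on both sides, the barrier in electronic energy above the reactant at its lowest located minimum in the gas phase comes to 20.6 kcal/mol at B3LYP-D3(BJ)/def2-SVP, 25.9 kcal/mol at M06-2X/6-311+G(d,p), 23.1 kcal/mol at PBE0-D3(BJ)/def2-TZVP, 27.8 kcal/mol at ωB97X-D/6-311+G(d,p) and 26.3 kcal/mol at ωB97M-V/def2-TZVP. Set against the geometry's own level, going from B3LYP-D3(BJ)/def2-SVP to PBE0-D3(BJ)/def2-TZVP//B3LYP-D3(BJ)/def2-SVP, in electronic energy in the gas phase, raises the barrier, counted from the reactant at its lowest located minimum, by 2.5 kcal/mol. Likewise, going from B3LYP-D3(BJ)/def2-SVP to M06-2X/6-311+G(d,p)//B3LYP-D3(BJ)/def2-SVP, in electronic energy in the gas phase, raises the barrier, counted from the reactant at its lowest located minimum, by 5.3 kcal/mol. In the same comparison, going from B3LYP-D3(BJ)/def2-SVP to ωB97X-D/6-311+G(d,p)//B3LYP-D3(BJ)/def2-SVP, in electronic energy in the gas phase, raises the barrier, counted from the reactant at its lowest located minimum, by 7.2 kcal/mol.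

B: And a continuum solvent around the molecule?

A: Going from the gas phase to a conductor-like polarizable continuum model of toluene at B3LYP-D3(BJ)/def2-SVP, in electronic energy, moves the barrier, counted from the reactant at its lowest located minimum, by 0.8 kcal/mol, which counts as about the same. With the second model of that solvent, going from the gas phase to the SMD (solvation model based on density) continuum model of toluene at B3LYP-D3(BJ)/def2-SVP, in electronic energy, raises the barrier, counted from the reactant at its lowest located minimum, by 1.4 kcal/mol. Turning to the other solvent, going from the gas phase to a conductor-like polarizable continuum model of acetonitrile at B3LYP-D3(BJ)/def2-SVP, in electronic energy, raises the barrier, counted from the reactant at its lowest located minimum, by 1.3 kcal/mol. With its second model, going from the gas phase to the SMD (solvation model based on density) continuum model of acetonitrile at B3LYP-D3(BJ)/def2-SVP, in electronic energy, raises the barrier, counted from the reactant at its lowest located minimum, by 2.1 kcal/mol.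

B: Where does the step lead?

A: The calculation finds a reaction energy in electronic energy between the minima at the two ends of the path at ωB97M-V/def2-TZVP//B3LYP-D3(BJ)/def2-SVP in the gas phase that comes to -3.1 kcal/mol. The path shows a reaction energy in electronic energy between the minima at the two ends of the path at B3LYP-D3(BJ)/def2-SVP in the gas phase that comes to -2.0 kcal/mol. The step has a reaction energy in electronic energy between the separate, relaxed molecules of the two sides at ωB97M-V/def2-TZVP//B3LYP-D3(BJ)/def2-SVP in the gas phase that comes to 0.8 kcal/mol. The blind forecast of -14.0 kcal/mol for the reaction energy in electronic energy between the separate, relaxed molecules of the two sides at ωB97M-V/def2-TZVP//B3LYP-D3(BJ)/def2-SVP in the gas phase lies 14.8 kcal/mol under the calculated value.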